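`Cl[C:7]1=[CH:2][CH2:9][N:1]=[N:5][C@@H:6]1c1ccccc1`

A phenyl ring sits on C6, which also carries one hydrogen and is the stereocentre of the starting material. A chlorine sits on the neighbouring carbon, C7, and C9 is a plain methylene with two hydrogens and no other group on it. The reaction as drawn is `Cl[C:7]1=[CH:2][CH2:9][N:1]=[N:5][C@@H:6]1c1ccccc1>>Cl/[C:7]([CH:2]=[CH2:9])=[CH:6]/c1ccccc1.[N:1]#[N:5]`. The starting material is a six-membered ring of four carbons and two nitrogens, running C6, C7, C2, C9, N1, N5 and closing from N5 back to C6. It holds two double bonds, one between the nitrogens N1 and N5, the other between C7 and C2, and C2 carries one hydrogen. C9-N1 breaks and C6-N5 breaks, which opens the ring and releases both nitrogens as a nitrogen molecule, in which N5-N1 rises to a triple bond. The other product is an open-chain diene. In it, C9-C2 rises to a double bond that makes C9 a terminal methylene, C7-C6 rises to a double bond drawn in the (E) form, and C2-C7 drops to a single bond.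

A card (a summary in numbers, counted over reactions of one class) of this reaction's class rests on 42 reactions that we have computed ourselves; each is, as drawn, a retro-Diels-Alder loss of dinitrogen from a 3,6-dihydropyridazine to a diene; without exception they start from a 3,6-dihydropyridazine with groups beside nitrogen and on the double bond; of each the card counts the path that forms the new stereogenic double bond in the (E) form. The level is ωB97M-V/def2-TZVP//B3LYP-D3(BJ)/def2-SVP in the gas phase, the energies are electronic, and a barrier counts from the minimum at the reactant end of the path. The barriers on the card centre on a median of 12.5 kcal/mol and, for eight of ten, stay between 9.9 kcal/mol and 16.7 kcal/mol. The card checks itself: one member is left out and estimated by the median of the rest, and so each in turn; the mean miss is 2.3 kcal/mol, and for 45% of the members the estimate comes within two kcal/mol. Made without this reaction, the estimate is 12.3 kcal/mol. Computed for this reaction itself, the barrier is 13.8 kcal/mol. This barrier lies inside the span in which eight of ten of the card's barriers lie. The estimate came out 1.5 kcal/mol too low, a miss smaller than the card's mean error of 2.3 kcal/mol. The two breaking bonds go by length on the card: the shorter of each reaction with the shorter ones, the longer with the longer; at the saddle point, the shorter breaking bond (C9-N1 here) measures 1.66 Å to 1.85 Å in eight of ten of the card's reactions, 1.77 Å by the card's estimate and 1.71 Å in the calculation; the longer breaking bond (C6-N5 here) measures 1.85 Å to 1.96 Å in eight of ten of the card's reactions, 1.89 Å by the card's estimate and 1.98 Å in the calculation.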